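What has to be known at the outset is which molecule brings which orbitals: partner A is `F[c:5]1nc[cH:4][n:7][n:6]1`, which bears C4, C5, N6 and N7, and partner B is `[CH:1]#[C:2]c1ccc(C(C)=O)cc1`, which bears C1 and C2. Unless something else is named, barriers are counted from the complex of the two partners and given in electronic energy, in the gas phase, at B3LYP-D3(BJ)/def2-SVP. The calculation places the HOMO of partner A at -7.1 eV and the LUMO of partner A at -2.7 eV. Partner B has the HOMO of partner B at -6.8 eV and the LUMO of partner B at -2.1 eV. Two pairings of a filled with an empty orbital are open, and the gap from the HOMO of partner B to the LUMO of partner A, 4.2 eV, is smaller than the gap from the HOMO of partner A to the LUMO of partner B, 4.9 eV. Which way electrons really move stays open until the transition state is in hand.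

Now the drawing itself: `F[c:5]1nc[cH:4][n:7][n:6]1.CC(=O)c1ccc([C:2]#[CH:1])cc1>>CC(=O)c1ccc(-[c:2]2[cH:4]cn[c:5](F)[cH:1]2)cc1.[N:7]#[N:6]`. The step drawn here, read from left to right, is a Diels-Alder reaction of a triazine or pyridazine with an alkyne in which dinitrogen leaves in the same kinetic step. From the saddle point the path followed at this level leads down to the aromatic ring and dinitrogen and passes the bicyclic adduct's geometry without stopping at a minimum.

What stands on the reacting atoms? Partner A is a ring of six atoms, three of them nitrogen. Fluorine sits on C5, which lies between N6 and the third ring nitrogen, and C4 carries hydrogen. Partner B is a terminal alkyne: C1 carries hydrogen, and C2 carries a benzene ring with an acetyl group in the para position. Which bonds have to change? C5-C1 and C4-C2 form, C5-N6 and N7-C4 break, and N6 and N7 leave as dinitrogen. The ring of the product again has six atoms, one of them nitrogen.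

Three things need settling. How long are these four bonds at the transition state? How far has each one come? Where between reactant and product does that structure lie?

The optimised structure, with a single imaginary frequency of 538i cm-1, shows C5-C1 at 2.00 Å and C4-C2 at 2.32 Å and C5-N6 at 1.38 Å and N7-C4 at 1.37 Å at the transition state. Those two ring bonds compare with C5-N6 at 1.32 Å at the reactant end of the path and N7-C4 at 1.33 Å. A length gives a position, and a sceptic wants progress as well. Next come the bond orders, where the charges are IAO charges and the bond orders are of Wiberg's kind, in the IAO basis. For the new bonds, C5-C1 stands at 31% of its change in bond order at the transition state, and C4-C2 stands at 20% of its change in bond order. In the old ring, C5-N6 stands at 18% of its change in bond order, and N7-C4 stands at 14% of its change in bond order. Over all four, the four forming and breaking bonds have made 21% of their change in bond order on average, and the transition state is early. As for the sequence, along the path C5-N6 lags behind C5-C1, and along the path C5-N6 and N7-C4 change together. The path runs in two stages through a single transition state, with no minimum between them.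

Which partner gives electrons? Partner B has given up 0.08 e of charge at the transition state, and partner A has taken up 0.08 e of charge at the transition state.

What does reaching this structure cost? The calculation gives a barrier of 28.5 kcal/mol in electronic energy above the complex of the two partners at B3LYP-D3(BJ)/def2-SVP in the gas phase. And how is the cost of bending shared between the two molecules? The electronic distortion energy of partner A at B3LYP-D3(BJ)/def2-SVP in the gas phase, 24.9 kcal/mol, is larger than that of partner B, 11.6 kcal/mol.

Where does the step end? At the bottom of the path stands a reaction energy that comes to -93.1 kcal/mol in electronic energy between the minima at the two ends of the path at B3LYP-D3(BJ)/def2-SVP in the gas phase.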